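`C[C:8]1=[C:5](C(F)(F)F)[C@H:10]2[O:7][C:9](=O)[C@:11]1(F)[CH:1]=[CH:6]2`

The bonds to account for are C11-C9 and C10-O7: both break, and none forms, in `C[C:8]1=[C:5](C(F)(F)F)[C@H:10]2[O:7][C:9](=O)[C@:11]1(F)[CH:1]=[CH:6]2>>O=[C:9]=[O:7].C[c:8]1[c:11](F)[cH:1][cH:6][cH:10][c:5]1C(F)(F)F`. The reactant is `CC1=C(C(F)(F)F)[C@@H]2C=C[C@@]1(F)C(=O)O2`, and the two products are `O=C=O` and `Cc1c(F)cccc1C(F)(F)F`. As drawn, from left to right, this step is a retro-Diels-Alder loss of carbon dioxide from the bicyclic adduct of a 2-pyrone and an alkyne.

Reading the reactant atom by atom, for later. C10 and C11 are the two bridgeheads. Three bridges of two atoms each run between them: C5 and C8, joined by a double bond; C6 and C1, also joined by a double bond; and O7 and C9, the cyclic ester link. Each of the three rings in the drawing is six-membered. C9 is the carbonyl carbon, so it holds one oxygen by a double bond, O7 by a single bond, and C11 by the bond that has to go. O7 is tied to C10 on its other side.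

Now what stands at the reacting atoms. C11 carries a fluorine and C10 a hydrogen, so the fluorine is on the bridgehead that holds C9, and the hydrogen is on the bridgehead that holds O7. Next to C11 stands C8 with its methyl group. Next to C10 stands C5 with the trifluoromethyl group. The other neighbours, C1 and C6, carry one hydrogen each. C10 and C11 are also the two stereocentres of the drawing.

With C11-C9 and C10-O7 broken, the ester link leaves as one piece of three atoms: O7-C9 rises to a double bond, and C9 keeps its carbonyl oxygen, which gives carbon dioxide. The six carbons left behind stay in their ring, in the order C11, C1, C6, C10, C5, C8, and that ring is now a benzene ring, with no stereocentre left. Every substituent stays on its own carbon. The methyl carbon C8 ends up between C11 with its fluorine and C5 with its trifluoromethyl group, while C1, C6 and C10 each carry a hydrogen.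

How far a bond has come means the share that it has made of its change in Wiberg bond order between the path's two ends; energies are electronic, at B3LYP-D3(BJ)/def2-SVP, in the gas phase, counted from the minimum at the reactant end of the path. This step's barrier is 13.9 kcal/mol and its reaction energy -55.1 kcal/mol. The saddle point has C11-C9 at 1.78 Å (bond order 0.60) and C10-O7 at 1.89 Å (bond order 0.47). There the two breaking bonds have come 39% of their way on the mean; in its class, 372 steps computed alike, the median is 39% and eight of ten lie between 36% and 41%: this step lies inside that span. These steps split at their median reaction energy, -53.4 kcal/mol: the more downhill half has its saddle points at a median of 39%, the other half at 39%: within a point of each other: in this class the two halves do not part; this step is of the more downhill half. Three classes computed alike, in the order of their median reaction energies, each with that median and with the median of how far the bonds have come at its saddle points: this step's class, 372 steps: -53.4 kcal/mol, 39%; a 1,3-dipolar cycloaddition of a sulfine (a thiocarbonyl oxide) to an alkene, 511 steps: -32.1 kcal/mol, 37%; a loss of dihydrogen from a cyclohexa-1,4-diene to an arene, 113 steps: -2.4 kcal/mol, 48%. In 0 of every 100 steps of this step's class the bond that stands in C11-C9's place is further along at the saddle point than the one in C10-O7's, in 83 the other way round; in 17 the two are level or no call can be made; in this step C10-O7 is the further along. In this step's class the bonds have come within 3 points of the class's median in eight of ten or more of the steps: so much to allow for on a next step of the class. At the more reliable ωB97M-V/def2-TZVP the median reaction energy for the 1,3-dipolar cycloaddition of a sulfine to an alkene would be about -28 kcal/mol in place of -32.1 kcal/mol.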